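Every bond on the board stays in place on both sides of the step, and the start and the end carry the same drawing. Each shows the passage of two linked aromatic rings through one plane. We keep a single method in hand for all three cases. The neural network potential OrbMol v2 gave both energies and geometries.

Our first case is `CN1c2n[c:3](-[c:8]3ccccc3Cl)[c:1](-[c:6]3[cH:2]ccc[c:4]3Cl)[n:5]c2C(N)=NS1(=O)=O`, molecule A. Bond C1-C6 joins a pyrazine ring, itself fused to a six-membered ring holding a sulfonyl group, to a benzene ring. Around C1-C6 of molecule A, C3 bears an aryl ring, N5 is bare, C4 bears a chlorine and C2 bears a hydrogen.

Our second case is `Cc1nn[c:14](Cl)[c:12](-[c:13]2[c:10]([O:15]C)cc(F)c[c:11]2F)[c:16]1-[c:9]1ccc(Cl)nc1`, molecule B. Bond C13-C12 joins a methyl-bearing pyridazine ring to a benzene ring that holds a second fluorine further round. Around C13-C12 of molecule B, C10 bears a methoxy group, C11 bears a fluorine, C14 bears a chlorine and C16 bears an aryl ring. The ring on C16 is a chloropyridine, attached through C9.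

Our third case is `COc1cc[c:17](-[c:19]2[nH]c[n:23][c:20]2-[c:21]2[cH:18]ccc[c:22]2Cl)cc1`, molecule C. Bond C20-C21 joins an imidazole ring to a benzene ring, and the ring at C17 carries a methoxy group at its far end. Of the four atoms beside the axis of molecule C, C19 bears an aryl ring, N23 is bare, C22 bears a chlorine and C18 bears a hydrogen.

Now we walk each drawing through the plane, taking the two edges in turn. At the saddle point C3 of molecule A faces C2 and N5 faces C4. At the saddle point, where C3 of molecule A meets C2, C8···H2 is down to 2.16 Å. The twist of one ring against the other of molecule A moves from about 65° through 1° at the saddle to about 55°. The group joined through C3-C8 of molecule A turns as well.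

We take up the second drawing with the same eye. In the flat form of molecule B C10 lines up with C16, and C11 with C14. Where C10 of molecule B passes C16, O15···C9 closes to 2.53 Å at the transition state. At the start the twist about C13-C12 of molecule B is about 70°, at the saddle point 5°, at the end about 70°. C16-C9 of molecule B turns as well on the way.

The third drawing gets the same walk. Going through the plane brings C19 of molecule C past C18 and N23 past C22. On the edge where C19 of molecule C faces C18, the closest contact at the saddle point is C17···H18 at 2.32 Å. At the saddle point the twist of one ring against the other of molecule C comes to 0°; it is about 70° at the start and about 65° at the end. C17-C19 of molecule C turns as well on the way.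

All three drawings now sit side by side on the board, each with its two edges marked. How do the barriers rank? We want the energies on one footing first, and we note what stands behind them. The potential was trained to match ωB97M-V in def2-TZVPD. Our convention stays fixed from here on. Gas-phase electronic energy is meant, measured from the starting form. We write down an 11.3 kcal/mol barrier for molecule A. A single starting conformer stands behind each barrier. Beside it we write a climb of 37.3 kcal/mol to the saddle point for molecule B, and beneath them a barrier of 6.3 kcal/mol for molecule C.

The two ends of each path go on the board as well. The end of molecule A lies at 0.4 kcal/mol against the start, which counts as level. The end minus the start of molecule B is 0.6 kcal/mol, too little to call one the lower. The end of molecule C lies at 0.1 kcal/mol against the start, which counts as level. Each molecule has one located saddle point here, and others may exist. We now line the three barriers up in a single column. From the lowest barrier to the highest the order is molecule C, molecule A, molecule B. Finally we circle the far ends of the drawings: the fused sulfonyl ring, the chloropyridine, the methoxy group. These molecules differ in more than the groups beside the axis.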